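The groups next to the gold answer your question on how this ring closes, and the drawing holds them: `[Au+:4]<-1(<-[P:2](c2ccccc2)(c2ccccc2)c2ccccc2)<-[C:3](#[C:5]1C)c1c(ncc(c1)/C=C/C(=O)NCc1ccccc1N)[NH2:1]>>[Au:4](<-[P:2](c1ccccc1)(c1ccccc1)c1ccccc1)[C:3]1c2c(ncc(/C=C/C(=O)NCc3ccccc3N)c2)[NH2+:1][C:5]=1C`. At the start Au4 bears triphenylphosphine, and the alkyne C3-C5 sits side-on beside it. C3 carries the pyridine ring, C5 carries a methyl group, and the amino nitrogen N1 sits on the ring carbon next to the one bearing C3. The step is the closure of a five-membered ring by a neighbouring heteroatom on a gold-bound alkyne. The arm with the amide and the aniline ring hangs from another pyridine carbon. In the drawing C5-N1 forms, and Au4-C5 breaks. OrbMol v2 (a neural network potential) yielded the coordinates and energies. The system carries a single positive charge in all, and no counterion was included.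

The forecaster was given the drawing, the kind of step, the method and a note on the starting form, and no number. The forecaster took the gold cation as a linear centre whose strong donor tempered the pull on the alkyne without removing it, and pictured the gold slipping toward C3 as the ring closed, which left C5 open to attack and ended in a firm gold-carbon bond at C3. It judged the nucleophile weak, with the electrons of N1 shared into an electron-poor pyridine ring and forced out of that sharing during attack. It also found the five-membered closure awkward, for N1 had to reach the in-ring alkyne carbon across a rigid aromatic edge while the alkyne bent hard, and it gave the methyl on C5 a little hindrance, offset by some help to positive charge there. The product, it reasoned, kept both hydrogens on N1, a concentrated ammonium charge on an electron-poor ring with nothing around it in the gas phase, while a new carbon-nitrogen bond and a strong vinyl-gold bond paid for the lost alkyne pi bond; it let these nearly cancel, leaving the step moderately uphill. It treated the distant amide and aniline arms as spectators that perhaps folded to comfort the starting cation. It reasoned that an uphill step implied a late saddle point, with C5-N1 well formed yet still above a single bond and Au4-C5 stretched toward the separation of the product.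

OrbMol v2 approximates ωB97M-V/def2-TZVPD, and a small network trained at this level on like steps corrected the electronic energies. Back to your ring closure and its cost. Energies are gas-phase electronic energy, measured from the first minimum, if nothing else is said. The path climbs to a saddle point 18.2 kcal/mol above the start in electronic energy. A single initial conformer lies behind the barrier. On the barrier in electronic energy the forecaster gave 21.0 kcal/mol, which is 2.8 kcal/mol too high. The same climb comes to 19.5 kcal/mol as the free energy of activation at 298 K and one atmosphere (Grimme's treatment of low modes). The thermal terms were taken from the potential without the correction. The second minimum sits 2.3 kcal/mol below the first in electronic energy, and the profile carries a return barrier of 20.5 kcal/mol in electronic energy. The guess for the end minus the start in electronic energy, 9.0 kcal/mol, was 11.3 kcal/mol too high. The electronic energies hold no zero-point energy. The free energy of the step at 298 K comes to 2.3 kcal/mol.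

Turn now to the atoms of the new ring. C5-N1 moves from 2.28 Å in the transition state to 1.52 Å at the end. The guess for C5-N1 in the transition structure, 1.88 Å, lay 0.40 Å too short. Au4-C5 goes from 2.29 Å at the start to 2.91 Å in the transition structure and to 3.18 Å at the end. The guess of 2.80 Å for Au4-C5 in the transition state came out 0.11 Å too short. Follow the gold along the alkyne next. Au4-C3 runs from 2.29 Å through 2.10 Å at the saddle to 2.07 Å, and at the start the angle Au4-C3-C5 is 74°, at the saddle point 117°, at the end 137°. At the saddle point C3-C5 is 1.26 Å; it is 1.23 Å at the start and 1.34 Å at the end. Last comes the phosphorus side. The angle P2-Au4-C3 is 162° at the saddle and 161° at the end.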